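`C/[CH:5]=[CH:4]\N.C/[N:8]=[CH:3]/C`

An amino group sits on C4 and a methyl group on C5 of the enamine `C/[CH:5]=[CH:4]\N`; each of these two carbons also bears one hydrogen. The imine `C/[N:8]=[CH:3]/C` has a methyl group on N8, and C3, the carbon at the other end of its double bond, bears a methyl group and one hydrogen. The whole step is drawn as `C/[CH:5]=[CH:4]\N.C/[N:8]=[CH:3]/C>>C[N:8]1[CH:4](N)[CH:5](C)[CH:3]1C`. The steps classed with this one are steps that start from two molecules, taken from a public data set and computed anew; they share one pattern of bonds with it: a carbon-carbon bond forms, a carbon-nitrogen bond forms, a carbon-carbon double bond becomes a single bond and a carbon-nitrogen double bond becomes a single bond. For the class it counts which bonds change and which of them share an atom, nothing else in the molecules; no member has more than 10 non-hydrogen atoms. Each molecule enters the step through its double bond: the enamine through C4 and C5, the imine through C3 and N8. C3-C5 forms between the two methyl-bearing carbons, and N8-C4 forms between the imine nitrogen and the amino-bearing carbon. C4-C5 drops to a single bond, and C3-N8 drops to a single bond. New in the product `C[CH:5]1[CH:3](C)[N:8](C)[CH:4]1N` is a saturated four-membered ring, an azetidine: N8 now bears three carbons, C4 bears two nitrogens, C5 and one hydrogen, C5 bears three carbons and one hydrogen, and C3 bears N8, two carbons and one hydrogen. Both barriers are electronic energies in the gas phase, counted from the separated molecules, on geometries from B3LYP-D3(BJ)/def2-SVP. The barrier of this step: 57.9 kcal/mol at B3LYP/def2-SVP; 50.1 kcal/mol at B3LYP-D3(BJ)/def2-SVP; the move, -7.8 kcal/mol. Among the 85 steps of its class computed alike the median move is -7.2 kcal/mol; between -8.4 kcal/mol and -5.9 kcal/mol lie eight of ten: this step lies inside that span. The barrier at B3LYP-D3(BJ)/def2-SVP of a next step computed alike is estimated by its barrier at B3LYP/def2-SVP with the class's median added, give or take 1.3 kcal/mol: it held in eight of ten or more of these steps. This step's own two misses: 7.8 kcal/mol with nothing added, 0.6 kcal/mol with the median added (50.7 kcal/mol against 50.1 kcal/mol); the second is within the allowance. The 85 steps counted include this step.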